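Let us begin with what the forecaster could see: the structures, the bonds that change, the level, the medium and the question put to it. It could see no energy, no length and no charge from the calculation.

We draw the step on the board: `C[N:3]([SiH3:9])[C:5](c1ccc(C#N)cc1)=[O:6]>>C/[N:3]=[C:5](\c1ccc(C#N)cc1)[O:6][SiH3:9]`. On the left, Si9 sits on N3, and N3 also bears a methyl group and the carbonyl carbon C5. C5 carries O6 and a benzene ring with a cyano group at the para position. On the right, Si9 sits on O6, and N3 stands double-bonded to C5. So the Si9-O6 bond forms and the Si9-N3 bond breaks in the same step. The N3-C5 bond rises to a double bond and the C5-O6 bond drops to a single bond.

As drawn, from left to right, this step is a 1,3-shift of a silyl group from nitrogen to oxygen.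

From these structures one would expect silicon to bridge N3 and O6 at the saddle point and to become roughly pentacoordinate. The forecaster reasoned that silicon would tolerate that arrangement well. It also reasoned that the small cycle would force acute angles at silicon and at C5, and that these angles would cost energy. The forecaster argued that the carbonyl oxygen should be a reasonable nucleophile toward silicon. It thought that the cyano group would slightly weaken that attack, and it thought that the same group would make the nitrogen lone pair more available for the new carbon-nitrogen double bond. The forecaster judged that these two effects would roughly cancel. The forecaster assumed that the methyl and silyl groups would add no hindrance of note. The forecaster concluded with one figure for the barrier. The forecaster reasoned that the constraints of the small cycle would keep both partial bonds at similar extension. It expected a nearly symmetric bridging silicon, with one guessed length for each partial bond. The forecaster concluded that the transition state would be central.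

Now we turn to the calculation and take its results one at a time. The path runs in one stage. Before any energy goes on the board, we fix the convention: unless something else is named, an energy here is an electronic energy with zero-point energy at ωB97M-V/def2-TZVP on geometries from B3LYP-D3(BJ)/def2-SVP in the gas phase, and a barrier is counted from the minimum at the reactant end of the path. For the step as a whole, the calculation gives a reaction energy in electronic energy with zero-point energy between the minima at the two ends of the path at ωB97M-V/def2-TZVP//B3LYP-D3(BJ)/def2-SVP in the gas phase that comes to 2.8 kcal/mol.

And how high is the climb to the saddle point? On the geometries optimised at B3LYP-D3(BJ)/def2-SVP, the saddle point's and those of the minima on both sides, the barrier in electronic energy with zero-point energy above the minimum at the reactant end of the path in the gas phase comes to 12.0 kcal/mol at B3LYP-D3(BJ)/def2-SVP, 11.5 kcal/mol at B3LYP-D3(BJ)/def2-TZVP, 11.2 kcal/mol at M06-2X/def2-TZVP, 13.8 kcal/mol at ωB97X-D/6-311+G(d,p) and 10.4 kcal/mol at ωB97M-V/def2-TZVP. The blind forecast of 24.0 kcal/mol for the barrier in electronic energy with zero-point energy above the minimum at the reactant end of the path at ωB97M-V/def2-TZVP//B3LYP-D3(BJ)/def2-SVP in the gas phase was 13.6 kcal/mol too high.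

Next we look at the bond that forms. We mark an Si9-O6 distance of 1.72 Å at the product end of the path on the board, and beside it an Si9-O6 distance of 1.92 Å at the transition state. The forecast of 2.05 Å for Si9-O6 was 0.13 Å too long, which counts as a hit.

The bond that breaks comes next. The optimised structures have an Si9-N3 distance of 1.80 Å at the reactant end of the path and an Si9-N3 distance of 2.02 Å at the transition state. The forecast of 2.10 Å for Si9-N3 was 0.08 Å too long, which counts as a hit.

From distances we turn to the electrons, and bond orders are Wiberg bond orders in the IAO basis and charges are IAO charges, at B3LYP-D3(BJ)/def2-SVP. At the saddle point we write down an Si9-O6 bond order of 0.46 at the transition state and an Si9-N3 bond order of 0.47. The two bonds through C5 show an N3-C5 bond order of 1.52 and a C5-O6 bond order of 1.27.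

What do the atoms carry? For silicon we note Si9 with a charge of 0.75 e at the reactant end of the path, beside Si9 with a charge of 0.78 e at the transition state. For nitrogen we note N3 with a charge of -0.43 e at the reactant end of the path, beside N3 with a charge of -0.34 e at the transition state. For oxygen we note O6 with a charge of -0.48 e at the reactant end of the path, beside O6 with a charge of -0.54 e at the transition state.

Finally, where on the path does the saddle point stand? Si9-O6 stands at 59% of its change in bond order, and Si9-N3 stands at 46% of its change in bond order. On average the two forming and breaking bonds stand at 52% of their change in bond order. The blind forecast that the transition state would be central holds: the transition state is central.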